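In `C[CH:1]=[CH2:4].O[CH2:7][CH:8](O)[OH:3]>>O[CH:8]=[O:3].C[CH:1]([CH3:4])[CH2:7]O` two bonds have to be made and two broken: H3-C4 forms, C7-C1 forms, O3-H3 breaks and C8-C7 breaks.

A class means here the same pattern of bonds that form, break or change their order, between the same elements; its members are steps of two public data sets, computed anew.

Which molecules carry these atoms? The alkene `[CH2:4]=[CH:1]C` is propene. C1 is its inner alkene carbon, and C4 is its methylene end. The other molecule, `O[CH2:7][CH:8](O)[OH:3]`, is a chain of two carbons with three hydroxyl groups. C7 is a methylene carbon and C8 is the carbon that bears two of the hydroxyl groups. One of these two is the O3-H3 group, whose hydrogen is H3.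

Which bonds stay in place and change their order? C8-O3 rises to a double bond. C1-C4 drops to a single bond.

What sits at the reacting atoms beyond the atoms of the pattern? C1 bears a methyl group and one hydrogen, and C4 bears two hydrogens. C7 bears a hydroxyl group and two hydrogens, and C8 bears the second hydroxyl group and one hydrogen. None of these groups has a bond on the list of changes. Every species as drawn is neutral, with no formal charge on any atom.

How do the reacting atoms connect? H3 passes from O3 to C4, and C7 passes from C8 to C1. At the saddle point the atoms O3, H3, C4, C1, C7 and C8 form a ring of six atoms.

What is new in the products? Formic acid, `[O:3]=[CH:8]O`, has O3 as its carbonyl oxygen on C8. In isobutanol, `C[CH:1]([CH3:4])[CH2:7]O`, C1 now bears the hydroxymethyl group of C7, and C4 has become a methyl group.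

On geometries from B3LYP-D3(BJ)/def2-SVP throughout: electronic energies in the gas phase, with barriers from the separated molecules.

This step's barrier is 84.4 kcal/mol at M06-2X/def2-TZVP and 83.8 kcal/mol at ωB97M-V/def2-TZVP: it moves by -0.6 kcal/mol.

The class's own record, 68 steps computed alike: a median move of -0.3 kcal/mol, eight of ten from -1.1 kcal/mol to +1.4 kcal/mol: this step lies inside that span.

Between M06-2X/def2-TZVP and ωB97M-V/def2-TZVP the class's median move is small, -0.3 kcal/mol: on a next step of this class computed alike it is the allowance that counts: 1.7 kcal/mol around the barrier at M06-2X/def2-TZVP with the median added, as in eight of ten or more of these steps.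

For this step too the sum came within the allowance: 84.1 kcal/mol, 0.3 kcal/mol from its barrier at ωB97M-V/def2-TZVP; with nothing added the two barriers lie 0.6 kcal/mol apart; this step is itself among the 68 steps counted.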